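What sits on the reacting atoms? In `[CH3:4][C@@H:6](CO)[NH:1]C=O`, N1 carries a formyl group and one hydrogen, H1, and its remaining bond runs to C6. C6 is a stereocentre: it carries one hydrogen, a hydroxymethyl group and the methyl carbon C4, which has three hydrogens of its own. The reaction as drawn is `O=C[NH:1][C@H:6](CO)[CH3:4]>>[CH4:4].O=C/[N:1]=[CH:6]\CO`.

The steps classed with this one are steps that start from one molecule, taken from two public data sets and computed anew; they share one pattern of bonds with it: a carbon-hydrogen bond forms, a carbon-carbon bond breaks, a hydrogen-nitrogen bond breaks and a carbon-nitrogen single bond becomes a double bond. The sorting looks at the changing bonds and at which of them share an atom, at nothing beyond in the molecule; the members hold up to 9 non-hydrogen atoms.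

Which bonds change here, and between which atoms? Two bonds break, C4-C6 and N1-H1. One bond forms, C4-H1, and it joins H1 to the methyl carbon that has just been cut from C6. In the same step C6-N1 rises to a double bond.

What is new in the products? One molecule has become two. C4 with its new hydrogen is methane, `C`. In the other product, `O=C/[N:1]=[CH:6]\CO`, N1 and C6 are doubly bonded; N1 now bears the formyl group and no hydrogen, and C6 bears its hydrogen and the hydroxymethyl group.

What do the reacting atoms form at the saddle point? They form a ring of four atoms: C4, H1, N1 and C6.

Measured from the minimum at the reactant end of the path, the two barriers share one level, B3LYP-D3(BJ)/def2-SVP in the gas phase, which also gave geometries and harmonic frequencies; in this class one molecule passes through the saddle point. Zero-point energy is what a molecule's vibrations keep at absolute zero; a barrier takes in its change from starting point to saddle point. This step's barrier is 99.7 kcal/mol in electronic energy and 93.9 kcal/mol with zero-point energy: a correction of -5.8 kcal/mol. The class is counted over 163 steps: their median correction is -5.1 kcal/mol, and four in five of them fall between -6.6 kcal/mol and -3.5 kcal/mol; the step told here lies inside that range. A margin of 1.6 kcal/mol around the electronic barrier less 5.1 kcal/mol took in at least four in five of these steps: keep it for a further step. Here: 94.6 kcal/mol with the median correction, 93.9 kcal/mol by the calculation: 0.7 kcal/mol apart, inside the margin.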